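Start with the drawing: `N#CC[N:7]=[N+:2]=[N-:3].O=[N+]([O-])c1cccc([C:4]#[CH:6])c1>>N#CC[n:7]1[n:2][n:3][cH:6][c:4]1-c1cccc([N+](=O)[O-])c1`. At one end of the azide, N7 carries a cyanomethyl group, and the other end, N3, carries no substituent. On the alkyne, C4 bears the nitrophenyl ring and C6 bears a hydrogen. What must happen? N7-C4 forms and N3-C6 forms, and the product holds a five-membered ring made of N7, N2, N3, C6 and C4. You can see that the nitrophenyl ring ends up beside the cyanomethyl group.

The step drawn here, read from left to right, is a 1,3-dipolar cycloaddition of an azide to an alkyne.

How high a climb should you look for? The forecaster reasoned that the cyanomethyl group would draw electron density from the azide and that the nitrophenyl ring would draw it from the alkyne. The forecaster expected weaker donation between two such partners and a slight lowering of the barrier from the nitrophenyl conjugation. The forecaster judged that the aryl ring beside the cyanomethyl arm would raise the barrier relative to the alternative arrangement. It concluded that the step should be thermally sluggish. And the reaction energy? The forecaster reasoned that trading two pi bonds for two sigma bonds and a new sextet in the ring would be strongly exothermic. It expected the nitrophenyl conjugation to add slightly to that.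

Now you need a convention for the numbers. The setting, unless another is named: electronic energy, ωB97M-V/def2-TZVP//B3LYP-D3(BJ)/def2-SVP, the gas phase, with a barrier measured from the separated molecules. The calculation arrives at an 18.9 kcal/mol barrier at ωB97M-V/def2-TZVP//B3LYP-D3(BJ)/def2-SVP in the gas phase, in electronic energy, above the separated molecules. The blind forecast of 24.0 kcal/mol for the barrier in electronic energy above the separated molecules at ωB97M-V/def2-TZVP//B3LYP-D3(BJ)/def2-SVP in the gas phase turned out 5.1 kcal/mol too high.

What happens when you change the kind of energy? Take zero-point energy, and you have a 19.3 kcal/mol barrier at ωB97M-V/def2-TZVP//B3LYP-D3(BJ)/def2-SVP in the gas phase, in electronic energy with zero-point energy, above the separated molecules. Move on to enthalpy, and you meet a 19.1 kcal/mol barrier at ωB97M-V/def2-TZVP//B3LYP-D3(BJ)/def2-SVP in the gas phase, in enthalpy, above the separated molecules. Free energy brings a 31.4 kcal/mol barrier at ωB97M-V/def2-TZVP//B3LYP-D3(BJ)/def2-SVP in the gas phase, in free energy (harmonic, 1 atm), above the separated molecules.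

What is the treatment of low modes after Grimme? It gives each vibration an entropy between that of a harmonic oscillator and that of a free rotor, closer to the rotor the softer the vibration. That treatment yields a 32.9 kcal/mol barrier at ωB97M-V/def2-TZVP//B3LYP-D3(BJ)/def2-SVP in the gas phase, in free energy (low modes after Grimme, 1 atm), above the separated molecules. Switch the standard state, and the harmonic route arrives at a 29.5 kcal/mol barrier at ωB97M-V/def2-TZVP//B3LYP-D3(BJ)/def2-SVP in the gas phase, in free energy (harmonic, 1 M), above the separated molecules. The same switch on the Grimme route arrives at a 31.0 kcal/mol barrier at ωB97M-V/def2-TZVP//B3LYP-D3(BJ)/def2-SVP in the gas phase, in free energy (low modes after Grimme, 1 M), above the separated molecules.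

Now turn to the level of theory. With the saddle point and the minima on both sides kept as optimised at B3LYP-D3(BJ)/def2-SVP, the barrier in electronic energy above the separated molecules in the gas phase comes to 12.6 kcal/mol at B3LYP-D3(BJ)/def2-SVP, 18.8 kcal/mol at M06-2X/6-311+G(d,p), 16.6 kcal/mol at ωB97X-D/def2-SVP, 20.9 kcal/mol at ωB97X-D/def2-TZVP and 18.9 kcal/mol at ωB97M-V/def2-TZVP. How far does each one sit from the level of the geometry? Set against B3LYP-D3(BJ)/def2-SVP, M06-2X/6-311+G(d,p)//B3LYP-D3(BJ)/def2-SVP raises the barrier, counted from the separated molecules, by 6.2 kcal/mol; both barriers are in electronic energy in the gas phase. Next, set against B3LYP-D3(BJ)/def2-SVP, ωB97X-D/def2-SVP//B3LYP-D3(BJ)/def2-SVP raises the barrier, counted from the separated molecules, by 4.0 kcal/mol; both barriers are in electronic energy in the gas phase. And lastly, set against B3LYP-D3(BJ)/def2-SVP, ωB97X-D/def2-TZVP//B3LYP-D3(BJ)/def2-SVP raises the barrier, counted from the separated molecules, by 8.3 kcal/mol; both barriers are in electronic energy in the gas phase.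

Where does the step lead? The path ends with a reaction energy of -67.1 kcal/mol at ωB97M-V/def2-TZVP//B3LYP-D3(BJ)/def2-SVP in the gas phase, in electronic energy, between the minima at the two ends of the path. The geometry's own level yields a reaction energy of -65.5 kcal/mol at B3LYP-D3(BJ)/def2-SVP in the gas phase, in electronic energy, between the minima at the two ends of the path. The calculation also holds a reaction energy of -72.5 kcal/mol at ωB97M-V/def2-TZVP//B3LYP-D3(BJ)/def2-SVP in the gas phase, in electronic energy, between the separate, relaxed molecules of the two sides. The blind forecast of -66.0 kcal/mol for the reaction energy in electronic energy between the separate, relaxed molecules of the two sides at ωB97M-V/def2-TZVP//B3LYP-D3(BJ)/def2-SVP in the gas phase turned out 6.5 kcal/mol too high.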